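The forecaster thought of a ring on first seeing `Br/[CH:8]=[CH:5]/[CH:7]=[CH2:6].COC(=O)[C:9](CO)=[CH2:2]>>COC(=O)[C@@:9]1(CO)[CH2:6][CH:7]=[CH:5][C@@H:8](Br)[CH2:2]1`. As drawn, from left to right, this step is a Diels-Alder reaction. Partner A is `[CH2:6]=[CH:7]/[CH:5]=[CH:8]/Br`, which bears C5, C6, C7 and C8, and partner B is `[CH2:2]=[C:9](CO)C(=O)OC`, which bears C2 and C9.

What can be read from the drawing alone? C6-C9 and C8-C2 are the two new bonds, and they close a six-membered ring. C5-C7 rises to a double bond, while C6-C7, C5-C8 and C9-C2 each drop to a single bond. Bromine stands on C8. C9 carries the ester group and the hydroxymethyl group, and C2 is a bare methylene.

Somebody holding only these structures needs three answers: how long each new bond is at the transition state, where that point lies on the path, and how high it stands. The forecaster reasoned that C9 would resist approach because it bears two substituents. It expected C6-C9 to stay long at the transition state. The forecaster judged C8 to be the diene end more able to donate (probably a mistake, as the usual picture gives that role to C6, the end far from the bromine), and it expected C8-C2 to be the shorter of the two. The forecaster argued that the ester group should speed the reaction, but that the second substituent on C9 and the bromine on C8 should slow it. The forecaster thought the relation of bromine and ester an unfavourable pairing that should add to the barrier. The forecaster inferred one figure for the barrier from all this. The forecaster judged that the transition state should be early, with both new bonds still long and C9 still close to its reactant shape.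

Now each of those claims has to face a number. The transition state treated here is endo, with the ester carbonyl group s-cis to the reacting C9-C2 double bond, and its reacting atoms form a ring of six. Is it a genuine saddle point? The optimised structure has a single imaginary frequency of 450i cm-1.

How long is the bond to C9 at that point? The calculation places C6-C9 at 2.43 Å at the transition state, and the forecast of 2.52 Å for C6-C9 turned out 0.09 Å too long, which counts as a hit. And the bond that reaches C2? Here the optimised structure has C8-C2 at 2.12 Å, and the forecast of 2.16 Å for C8-C2 turned out 0.04 Å too long, which counts as a hit. For a yardstick, the closed ring offers C6-C9 at 1.55 Å at the product end of the path and C8-C2 at 1.53 Å.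

A distance alone leaves open how much bond is present, and for that a bond order is needed. Bond orders are Wiberg bond orders in the IAO basis and charges are IAO charges, at B3LYP-D3(BJ)/def2-SVP. The two new contacts carry a bond order of 0.26 for C6-C9 at the transition state and a bond order of 0.43 for C8-C2. The diene framework has to be checked as well: it shows a bond order of 1.36 for C7-C5, a bond order of 1.55 for C6-C7 and a bond order of 1.44 for C5-C8. On the other molecule there is a bond order of 1.44 for C9-C2. What share of the journey does that represent? C6-C9 has made 27% of its change in bond order, and C8-C2 has made 42% of its change in bond order. Where does this place the saddle point on the path? The two forming bonds have made 34% of their change in bond order on average. The blind forecast that the transition state would be early holds: the saddle point is early. Along the path the bonds change in one stage.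

Energies remain, and their ground must be fixed before any is quoted: unless the sentence names something else, read every energy as electronic energy at ωB97M-V/def2-TZVP on geometries from B3LYP-D3(BJ)/def2-SVP in the gas phase and every barrier as measured from the separated molecules. What does the whole step amount to? It carries a reaction energy of -48.6 kcal/mol between the separate, relaxed molecules of the two sides, in electronic energy at ωB97M-V/def2-TZVP//B3LYP-D3(BJ)/def2-SVP in the gas phase. Which orbital pairing stands closest? The gap from the HOMO of partner A to the LUMO of partner B at B3LYP-D3(BJ)/def2-SVP, 4.9 eV, is smaller than the gap from the HOMO of partner B to the LUMO of partner A at B3LYP-D3(BJ)/def2-SVP, 6.0 eV.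

What has to be paid to reach the saddle point? The diene side costs 18.9 kcal/mol of electronic energy to distort partner A into its transition-state shape at B3LYP-D3(BJ)/def2-SVP in the gas phase. The other side costs 11.5 kcal/mol of electronic energy to distort partner B into its transition-state shape at B3LYP-D3(BJ)/def2-SVP in the gas phase. Against that bill stands an electronic interaction energy of -20.0 kcal/mol between the two distorted partners at the transition state at B3LYP-D3(BJ)/def2-SVP in the gas phase.

That leaves the height itself. First comes a barrier that comes to 10.3 kcal/mol above the separated molecules, in electronic energy at B3LYP-D3(BJ)/def2-SVP in the gas phase. Next comes a barrier that comes to 18.4 kcal/mol above the separated molecules, in electronic energy at ωB97M-V/def2-TZVP//B3LYP-D3(BJ)/def2-SVP in the gas phase, and the blind forecast of 21.0 kcal/mol for the barrier in electronic energy above the separated molecules at ωB97M-V/def2-TZVP//B3LYP-D3(BJ)/def2-SVP in the gas phase turned out 2.6 kcal/mol too high.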